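Which bonds have to be made and broken in `Fc1cc(F)cc([C:3]2=[CH:8][CH2:6]O[CH2:5]2)c1>>Fc1cc(F)cc(-[c:3]2[cH:8][cH:6]o[cH:5]2)c1.[H][H]`? H6-H5 forms between two hydrogen atoms that start on different carbons. H6-C6 breaks, and C5-H5 breaks in the same step. The step drawn here, read from left to right, is a loss of dihydrogen from a five-membered ring (a 1,4-elimination across the ring).

What is the reactant? `Fc1cc(F)cc([C:3]2=[CH:8][CH2:6]O[CH2:5]2)c1` is a dihydrofuran: its five-membered ring runs from C3 through C8 and C6 to the ring oxygen, then through C5 back to C3. C3 and C8 share the one double bond of that ring. C3 also carries the ring's substituent, a phenyl group with a fluorine atom at each of its two meta positions, and C8 bears one hydrogen.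

What sits at the carbons that lose hydrogen? C6 and C5 are the two methylene carbons of the ring, and both are bonded to the ring oxygen. C6 bears H6 and one other hydrogen, with C8 as its carbon neighbour. C5 bears H5 and one other hydrogen, with C3 as its carbon neighbour. The two departing hydrogens stand one on each of the carbons flanking the oxygen.

What becomes of the bonds between the ring carbons? C6-C8 rises to a double bond. C3-C5 rises to a double bond. C8-C3 drops to a single bond. The ring stays closed, and the ring oxygen keeps both its bonds to carbon.

What is new in the product? `Fc1cc(F)cc(-[c:3]2[cH:8][cH:6]o[cH:5]2)c1` is a furan, with two double bonds in its ring; C6 and C5 each bear a single hydrogen now, and the phenyl group stays on C3. Beside it stands dihydrogen, `[H][H]`.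

The geometries come from B3LYP-D3(BJ)/def2-SVP; the barriers, electronic energies in the gas phase, count from the reactant at its lowest located minimum. 52.5 kcal/mol at B3LYP/def2-SVP, 51.3 kcal/mol at B3LYP-D3(BJ)/def2-SVP: this step's barrier moves by -1.2 kcal/mol between the two. That move has a median of -1.5 kcal/mol in its class (149 steps computed alike) and runs from -2.1 kcal/mol to -0.9 kcal/mol in eight of ten: this step lies inside that span. In eight of ten or more of these steps the class's median, added to the barrier at B3LYP/def2-SVP, gave the barrier at B3LYP-D3(BJ)/def2-SVP to within 0.6 kcal/mol: on a next step of the class computed alike allow for that much. For this step the sum is 51.0 kcal/mol and the barrier at B3LYP-D3(BJ)/def2-SVP 51.3 kcal/mol: 0.3 kcal/mol apart, within the allowance.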